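In `C/[N+:2]([CH2-:6])=[CH:7]/[C:8](C)=O.O=C[CH:1]=[CH2:4]>>C[N:2]1[CH2:6][C@@H:1](C=O)[CH2:4][C@H:7]1[C:8](C)=O`, which bonds between the labelled atoms are made, which are lost, and what stands on each side?

As drawn, from left to right, this step is a 1,3-dipolar cycloaddition of an azomethine ylide to an alkene.

C7-C4 and C6-C1 are the two new bonds of the product side, and C4-C1 drops to a single bond; no bond breaks outright. The azomethine ylide is `C/[N+:2]([CH2-:6])=[CH:7]/[C:8](C)=O`. Its N2 bears the formal positive charge, a methyl group, a single bond to C6 and a double bond to C7. C6 is a methylene end with the formal negative charge. C7 bears one hydrogen and is bonded to C8, the carbonyl carbon of an acetyl group. The alkene is `O=C[CH:1]=[CH2:4]`, whose C1 bears one hydrogen and a formyl group, while C4 is its terminal methylene carbon. On the product side stands the single molecule `C[N:2]1[CH2:6][C@@H:1](C=O)[CH2:4][C@H:7]1[C:8](C)=O`, a neutral five-membered ring that runs N2, C6, C1, C4, C7 and back to N2. The double bond between N2 and C7 of the ylide is a single bond there, and both formal charges are gone. C1 and C7 are stereocentres, and the drawing fixes the configuration at both.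

Reaction energies are differences between the separate, relaxed molecules of the two sides; one set of geometries, optimised at B3LYP-D3(BJ)/def2-SVP, serves both levels; the energies are electronic, in the gas phase. The reaction energy of this step is -42.4 kcal/mol at B3LYP/def2-SVP, -50.8 kcal/mol at B3LYP-D3(BJ)/def2-SVP; the shift is -8.4 kcal/mol. Among the 449 steps counted for this class, the median shift is -8.0 kcal/mol and eight of ten fall between -9.3 kcal/mol and -6.5 kcal/mol; this step, one of those counted, lies inside that span. For a further step of this class, the reaction energy at B3LYP-D3(BJ)/def2-SVP is estimated as the one at B3LYP/def2-SVP less 8.0 kcal/mol, allowing 1.5 kcal/mol, that span's farthest reach from its median; the margin tells how well the one level can stand in for the other in this class, not how accurate either is. This step by the rule: -42.4 kcal/mol less 8.0 kcal/mol comes to -50.4 kcal/mol; the calculation at B3LYP-D3(BJ)/def2-SVP has -50.8 kcal/mol; the two values lie 0.4 kcal/mol apart, inside the margin.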